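`C[C:1](=[O:2])[C:5](c1ccco1)=[C:10]=[O:7].[CH:9]#[CH:3]>>C[c:1]1[o:2][cH:9][cH:3][c:10](=[O:7])[c:5]1-c1ccco1`

`C[C:1](=[O:2])[C:5](C(F)(F)F)=[C:10]=[O:7].[CH:9]#[CH:3]>>C[c:1]1[o:2][cH:9][cH:3][c:10](=[O:7])[c:5]1C(F)(F)F`

One class holds both reactions shown: taken from left to right as drawn, either one is a [4+2] cycloaddition of an alpha-oxoketene with an alkyne to a 4H-pyran-4-one.

The 2-furyl member and the trifluoromethyl member share the same reacting atoms. On the left-hand side of each stand two molecules: ethyne, with its triple bond C9-C3, and a ketene in which C5 is doubly bonded to C10 and C10 to O7, while C5 also carries an acetyl group with carbonyl carbon C1 and carbonyl oxygen O2. On the right-hand side stands one molecule, built on a six-membered ring with one oxygen in it. That ring runs from O2 through C9, C3, C10, C5 and C1 back to O2. Two bonds are new on this side, O2-C9 and C10-C3, and no connection between atoms is gone. O2-C1 drops to a single bond, and so does C5-C10; C1-C5 rises to a double bond, and C9-C3 is a double bond on the right-hand side. The one group that is changed stands on C5: a 2-furyl group in the 2-furyl member, a trifluoromethyl group in the trifluoromethyl member. On the left-hand side it sits on the ketene carbon C5; on the right-hand side it sits on the ring carbon C5, between C1 and C10. On both sides, then, it sits on an atom whose bonds change, next to C10, one end of the new bond C10-C3.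

The reaction energies compared are electronic ones, for the gas phase; the four numbers rest on the structures optimised at B3LYP-D3(BJ)/def2-SVP; lower means further towards the negative; at 1.0 kcal/mol or less apart, two reaction energies are too close to call; a reaction energy is, for both members, the difference between the separate, relaxed molecules of the two sides, left-hand side subtracted from right-hand side. At M06-2X/def2-TZVP the reaction energy of the 2-furyl member is -60.1 kcal/mol and that of the trifluoromethyl member -57.3 kcal/mol; the difference comes to 2.8 kcal/mol, and the lower value belongs to the 2-furyl member. At ωB97M-V/def2-TZVP, -59.5 kcal/mol is computed as the reaction energy of the 2-furyl member, -56.4 kcal/mol as that of the trifluoromethyl member, so that the 2-furyl member lies 3.1 kcal/mol lower. Run the trifluoromethyl member's reaction forwards and the 2-furyl member's backwards, on paper: the energy of that exchange is the trifluoromethyl member's reaction energy less the 2-furyl member's. The shifts from M06-2X/def2-TZVP to ωB97M-V/def2-TZVP are +0.6 kcal/mol (the 2-furyl member) and +0.9 kcal/mol (the trifluoromethyl member); with its sign, the difference is +2.8 kcal/mol before and +3.1 kcal/mol after the change, 0.3 kcal/mol apart. For this class the count runs over 333 pairs, which draw on 229 reactions: one reaction energy shifts by 0.5 kcal/mol and a pair's difference by 0.3 kcal/mol (median sizes); in eight pairs out of ten the difference changes by 0.6 kcal/mol at most; ranking is possible at M06-2X/def2-TZVP for 214 pairs: at ωB97M-V/def2-TZVP the ranking comes out the same in 202, opposite in none, too close to call in 12; this pair was itself counted. For one more pair from the class, the difference at ωB97M-V/def2-TZVP can be put equal to the one at M06-2X/def2-TZVP, a rule that is off by 0.6 kcal/mol or less eight times out of ten; the ranking is kept in 202 of 214 ranked pairs; the 0.3 kcal/mol of a difference compares with 0.5 kcal/mol for a reaction energy on its own: larger, though not double; the 0.6 kcal/mol reflects how the differences scatter, not how accurate either level is. This pair: a change of 0.3 kcal/mol in the difference, within the 0.6 kcal/mol that covers eight pairs in ten; the 2-furyl member stays the lower member, at M06-2X/def2-TZVP and at ωB97M-V/def2-TZVP.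

How often such an estimate holds was counted on some computed cases of the class; for further cases it may hold less often.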